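I start with the drawing: `C[C:4]#[CH:9].Clc1ccccc1[S:8][OH:2]>>C/[CH:4]=[CH:9]/[S@:8](c1ccccc1Cl)=[O:2]`. On the left, C9 is the end carbon of the alkyne and carries one hydrogen. C4 is its neighbour and carries the methyl group. C4-C9 is drawn triple. In the other partner, S8 carries a benzene ring with a chlorine beside the point of attachment. S8 is also bonded to O2, which holds H2. On the right, the former H2 sits on C4 and S8 sits on C9. O2 stays on S8, now drawn double, and C4-C9 is drawn double. So C4-H2 and C9-S8 form, and O2-H2 breaks.

The step drawn here, read from left to right, is a syn addition of a sulfenic acid to an alkyne over five centres, giving the vinyl sulfoxide.

I want one number for this step, and I have to ask what that number is. How high is the barrier? Counted from where? How far does it move when I change the level on the same geometries? How far when I change the medium?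

I fix the convention now: unless something else is named, an energy here is an electronic energy at ωB97M-V/def2-TZVP on geometries from B3LYP-D3(BJ)/def2-SVP in the gas phase and a barrier is counted from the separated molecules. The calculation gives a 16.7 kcal/mol barrier above the separated molecules, in electronic energy at ωB97M-V/def2-TZVP//B3LYP-D3(BJ)/def2-SVP in the gas phase.

The two partners can also meet before they react, so I move the zero. Now the step carries a 23.1 kcal/mol barrier above the complex of the two partners, in electronic energy at ωB97M-V/def2-TZVP//B3LYP-D3(BJ)/def2-SVP in the gas phase. I want the distance between the two zeros as well. Counted from the complex of the two partners the barrier in electronic energy at B3LYP-D3(BJ)/def2-SVP in the gas phase is 8.3 kcal/mol higher than counted from the separated molecules. One caution: in a basis of this size each partner borrows the other's basis functions once the two are close, which lowers the complex and the transition state by a few kcal/mol against the separated molecules (basis-set superposition).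

Next I keep the geometries and swap the level. On the geometries optimised at B3LYP-D3(BJ)/def2-SVP, the saddle point's and those of the minima on both sides, the barrier in electronic energy above the separated molecules in the gas phase comes to 10.9 kcal/mol at B3LYP-D3(BJ)/def2-SVP, 16.7 kcal/mol at B3LYP/6-31G(d), 10.5 kcal/mol at B3LYP-D3(BJ)/6-31G(d), 19.2 kcal/mol at ωB97X-D/6-311+G(d,p) and 16.7 kcal/mol at ωB97M-V/def2-TZVP. I take each shift in turn, always against the level that made the geometries. From B3LYP-D3(BJ)/def2-SVP to B3LYP/6-31G(d)//B3LYP-D3(BJ)/def2-SVP the barrier, counted from the separated molecules, rises by 5.8 kcal/mol; both barriers are in electronic energy in the gas phase. The second comparison is this: from B3LYP-D3(BJ)/def2-SVP to B3LYP-D3(BJ)/6-31G(d)//B3LYP-D3(BJ)/def2-SVP the barrier, counted from the separated molecules, moves by 0.4 kcal/mol: the two values count as about the same; both barriers are in electronic energy in the gas phase. The third comparison is this: from B3LYP-D3(BJ)/def2-SVP to ωB97X-D/6-311+G(d,p)//B3LYP-D3(BJ)/def2-SVP the barrier, counted from the separated molecules, rises by 8.3 kcal/mol; both barriers are in electronic energy in the gas phase.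

Last I change the medium, with two solvents and two models for each. Going from the gas phase to a conductor-like polarizable continuum model of acetonitrile at B3LYP-D3(BJ)/def2-SVP, in electronic energy, raises the barrier, counted from the separated molecules, by 3.9 kcal/mol, and going from the gas phase to the SMD (solvation model based on density) continuum model of acetonitrile at B3LYP-D3(BJ)/def2-SVP, in electronic energy, raises the barrier, counted from the separated molecules, by 3.9 kcal/mol. Going from the gas phase to a conductor-like polarizable continuum model of toluene at B3LYP-D3(BJ)/def2-SVP, in electronic energy, raises the barrier, counted from the separated molecules, by 2.2 kcal/mol, and going from the gas phase to the SMD (solvation model based on density) continuum model of toluene at B3LYP-D3(BJ)/def2-SVP, in electronic energy, raises the barrier, counted from the separated molecules, by 2.0 kcal/mol.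

Where does the step lead? The step has a -15.3 kcal/mol reaction energy between the minima at the two ends of the path, in electronic energy at B3LYP-D3(BJ)/def2-SVP in the gas phase. The path ends with a -21.4 kcal/mol reaction energy between the minima at the two ends of the path, in electronic energy at ωB97M-V/def2-TZVP//B3LYP-D3(BJ)/def2-SVP in the gas phase.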